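The forecaster could see the two reacting structures, the list of bonds that change, the level and the medium, and it could see no number of the calculation. Partner A is `C[N:1]([CH2:5]N)[NH:6]N`, which bears N1, C5, N6 and H6, and partner B is `[CH2:4]=[CH2:2]`, which bears C2 and C4. In partner A, N1 carries a methyl group, the methylene carbon C5 and N6. C5 also carries an amino group, and N6 carries a second amino group and H6. Partner B is a plain alkene with C2 and C4 at its two ends. C5-C2 and C4-H6 are the new bonds, and C5-N1 and H6-N6 break. N6-N1 rises to a double bond and C2-C4 drops to a single bond. At the transition state the reacting atoms form a ring of six atoms. The products are `C/N=N/N` and `CCCN`.

The forecaster pictured one cyclic transfer, with C5 moving from N1 to C2 and H6 moving from N6 to C4. The forecaster reasoned that the carbon transfer would set the barrier. A saturated carbon would have to pass between N1 and C2 through a five-coordinate-like geometry, with poor overlap at long distance. A carbon transfer of this kind should cost more than a hydrogen transfer. The amino group on C5 was thought to offer limited help. The forecaster concluded that the barrier would lie well above that of a transfer of two hydrogens. For the transition state the forecaster expected H6 to stand roughly midway between N6 and C4. H6-N6 should be stretched, C4-H6 should be partly formed, and C5-C2 should still be long. The forecaster judged that the whole geometry would sit near the middle of the path and that the transition state would be central.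

Now the energies. Energies are given in electronic energy at ωB97M-V/def2-TZVP//B3LYP-D3(BJ)/def2-SVP in the gas phase, unless something else is named, and a barrier is counted from the separated molecules. The overall change carries a reaction energy in electronic energy between the separate, relaxed molecules of the two sides at ωB97M-V/def2-TZVP//B3LYP-D3(BJ)/def2-SVP in the gas phase that comes to -27.5 kcal/mol. For the climb, the calculation gives a barrier in electronic energy above the separated molecules at B3LYP-D3(BJ)/def2-SVP in the gas phase that comes to 61.9 kcal/mol. Its second figure is a barrier in electronic energy above the separated molecules at ωB97M-V/def2-TZVP//B3LYP-D3(BJ)/def2-SVP in the gas phase that comes to 78.3 kcal/mol. The blind forecast of 45.0 kcal/mol for the barrier in electronic energy above the separated molecules at ωB97M-V/def2-TZVP//B3LYP-D3(BJ)/def2-SVP in the gas phase was 33.3 kcal/mol too low.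

The distortion of each partner is the next question. The step requires 76.6 kcal/mol of electronic energy to distort partner A into its transition-state shape at B3LYP-D3(BJ)/def2-SVP in the gas phase. For the other partner, the step requires 11.0 kcal/mol of electronic energy to distort partner B into its transition-state shape at B3LYP-D3(BJ)/def2-SVP in the gas phase. Between the distorted partners stands an electronic interaction energy of -25.6 kcal/mol between the two distorted partners at the transition state at B3LYP-D3(BJ)/def2-SVP in the gas phase. The path runs in one stage.

The geometry of the transition state comes next, beginning with the hydrogen. For the new bond to H6, the path ends with C4-H6 at 1.10 Å at the product end of the path, and the optimised structure has C4-H6 at 1.33 Å at the transition state. The forecast of 1.45 Å for C4-H6 was 0.12 Å too long. For the bond that H6 leaves, the path starts with H6-N6 at 1.02 Å at the reactant end of the path, and the optimised structure has H6-N6 at 1.32 Å at the transition state. The forecast of 1.25 Å for H6-N6 was 0.07 Å too short, which counts as a hit. In the carbon transfer, the same structure has C5-C2 at 2.58 Å and C5-N1 at 2.25 Å.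

The electrons are the next subject. The charges are IAO charges and the bond orders are of Wiberg's kind, in the IAO basis, at B3LYP-D3(BJ)/def2-SVP. Around H6 the calculation finds C4-H6 with a bond order of 0.45 at the transition state and H6-N6 with a bond order of 0.44. Around C5 it shows C5-C2 with a bond order of 0.30 and C5-N1 with a bond order of 0.34. The remaining pair has N6-N1 with a bond order of 1.40 and C2-C4 with a bond order of 1.42. The orbitals of the separate partners come next. The gap from the HOMO of partner A to the LUMO of partner B at B3LYP-D3(BJ)/def2-SVP, 6.3 eV, is smaller than the gap from the HOMO of partner B to the LUMO of partner A at B3LYP-D3(BJ)/def2-SVP, 8.8 eV. Charge crosses between the partners on the way up: partner A has given up 0.16 e of charge at the transition state, and partner B has taken up 0.16 e of charge at the transition state. For N6, the calculation has -0.23 e on N6 at the reactant end of the path and -0.09 e on N6 at the transition state. For C5, it has -0.03 e on C5 at the reactant end of the path and -0.16 e on C5 at the transition state.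

How far each bond has come is the final question. C4-H6 stands at 47% of its change in bond order, and H6-N6 stands at 51% of its change in bond order. C5-C2 stands at 30% of its change in bond order, and C5-N1 stands at 65% of its change in bond order. The four forming and breaking bonds have made 48% of their change in bond order on average. As for the place of this structure on the path, the blind forecast that the transition state would be central holds: the transition state is central.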